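`C[C:4](O)([CH:3]=[O:8])[NH:6]N.[OH2:9]`

Let's start with the bonds. C3-N6 forms, O8-H9 forms and C4-O9 forms, while O9-H9 breaks, C4-N6 breaks and C3-O8 drops to a single bond. What does that do to the atoms? Look at `C[C:4](O)([CH:3]=[O:8])[NH:6]N`: N6, which carries a second nitrogen, is bonded to C4, and C4 is bonded to the carbonyl carbon C3. In the product, `C[C:4](O)([OH:9])[CH:3]([OH:8])[NH:6]N`, N6 is bonded to C3, C4 has taken up O9 from the water molecule `[OH2:9]`, and H9 ends up on O8. You are looking at three bonds that form and two that break in the same step, and at the saddle point the reacting atoms form a ring of six atoms.

What do you want to ask the calculation? Two things. How high is the barrier of this step? And how far does that number differ from one level of theory to another? The saddle point and the minima on both sides were optimised at B3LYP-D3(BJ)/def2-SVP, in the gas phase. Every other level here is a single point on those structures.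

One convention before any number: energies are given in electronic energy at B3LYP-D3(BJ)/def2-SVP in the gas phase, unless something else is named, and a barrier is counted from the separated molecules. What does the geometry's own level give? The calculation finds a barrier of 32.9 kcal/mol in electronic energy above the separated molecules at B3LYP-D3(BJ)/def2-SVP in the gas phase.

Now keep the structures and change the level. What comes out? On those geometries, the next level gives a barrier of 40.3 kcal/mol in electronic energy above the separated molecules at M06-2X/def2-TZVP//B3LYP-D3(BJ)/def2-SVP in the gas phase. Going from B3LYP-D3(BJ)/def2-SVP to M06-2X/def2-TZVP//B3LYP-D3(BJ)/def2-SVP, in electronic energy in the gas phase, raises the barrier, counted from the separated molecules, by 7.5 kcal/mol.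

One more level remains. What do you get there? On the same geometries, this level yields a barrier of 39.7 kcal/mol in electronic energy above the separated molecules at ωB97M-V/def2-TZVP//B3LYP-D3(BJ)/def2-SVP in the gas phase. Going from B3LYP-D3(BJ)/def2-SVP to ωB97M-V/def2-TZVP//B3LYP-D3(BJ)/def2-SVP, in electronic energy in the gas phase, raises the barrier, counted from the separated molecules, by 6.9 kcal/mol.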